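`CC(C)(C)[C:8]1=[CH:7][S:2][C@H:4]1C>>CC(C)(C)/[C:8](=[CH:4]\C)[CH:7]=[S:2]`

`COc1ccc([C:8]2=[CH:7][S:2][C@@H:4]2C)cc1>>COc1ccc(/[C:8]([CH:7]=[S:2])=[CH:4]\C)cc1`

The two reactions drawn here belong to one class: read from left to right, each is a four-electron ring opening of a 2H-thiete.

What stays the same is the ring and what happens to it. The tert-butyl member and the 4-methoxyphenyl member each start from a four-membered ring of one sulfur and three carbons. In that ring S2 is bonded to C4 and C7, C7 is double-bonded to C8, and C8 is bonded to C4. C4 is the saturated carbon, carrying a methyl group and a hydrogen, and C7 carries a hydrogen. In both reactions S2-C4 breaks and the ring opens; no bond forms as drawn. Along the remaining chain, S2-C7 rises to a double bond, C8-C4 rises to a double bond, and C7-C8 drops to a single bond.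

The one group that changes sits on C8. It is a tert-butyl group in the tert-butyl member and a benzene ring with a methoxy group opposite the point of attachment in the 4-methoxyphenyl member. C8 is next to C4, one end of the breaking bond, and its double bond changes partner from C7 to C4. Each member gives an open-chain thioaldehyde: C7 is double-bonded to S2, and C8, still holding the changed group, is double-bonded to C4, which keeps its methyl group.

For either member a barrier is the height above the reactant at its lowest located minimum; each structure is optimised at B3LYP-D3(BJ)/def2-SVP, and the harmonic frequencies are computed on it at the same level; two barriers that lie 1.0 kcal/mol or less apart count as too close to call; the level and the medium stay the same throughout: B3LYP-D3(BJ)/def2-SVP, in the gas phase; the free energies are for 298.15 K, each molecule taken as an ideal gas at 1 atm.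

In electronic energy the barrier is 23.8 kcal/mol for the tert-butyl member and 22.3 kcal/mol for the 4-methoxyphenyl member; between the two lies a gap of 1.5 kcal/mol, the 4-methoxyphenyl member being the lower.

In free energy, the tert-butyl member has a barrier of 22.4 kcal/mol and the 4-methoxyphenyl member one of 20.8 kcal/mol; the 4-methoxyphenyl member's is the lower by 1.6 kcal/mol.

The change from electronic energy to free energy moves the tert-butyl member's barrier by -1.4 kcal/mol and the 4-methoxyphenyl member's by -1.5 kcal/mol: the gap (the 4-methoxyphenyl member's barrier less the tert-butyl member's) goes from -1.5 kcal/mol to -1.6 kcal/mol and so moves by 0.1 kcal/mol.

Across 114 counted pairs of 91 reactions in this class, 1.2 kcal/mol is the median size of a barrier's move and 0.2 kcal/mol that of a gap's; eight of ten gaps move by 0.5 kcal/mol or less; counted over the 72 pairs whose gap is called in electronic energy: the same order in free energy in 69, the other order in none, too close to call in 3; this pair is one of those counted.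

Where a further pair of the class comes in, take the gap in electronic energy as the estimate of the gap in free energy, usually to within 0.5 kcal/mol; a barrier by itself moves by 1.2 kcal/mol in the median, at least twice as far as a gap (0.2 kcal/mol); none of these numbers says how accurate the harmonic treatment is.

The gap of this pair moves by 0.1 kcal/mol, which lies within the 0.5 kcal/mol that covers eight cases of ten; the pair's order holds: the 4-methoxyphenyl member has the lower barrier in electronic energy and in free energy.

How often such an estimate holds was counted on some computed cases of the class; for further cases it may hold less often.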